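The case to consider is `O=C(C(F)(F)F)/[CH:3]=[S+:2]/[O-:6].FC(F)(F)[C:8]#[CH:1]>>O=C(C(F)(F)F)[C@H:3]1[S:2][O:6][CH:1]=[C:8]1C(F)(F)F`. In the first partner, C3 carries one hydrogen and a carbonyl group that in turn bears a trifluoromethyl group; C3 is double-bonded to S2 as drawn, and S2 holds O6, with a formal positive charge on S2 and a formal negative charge on O6. In the second partner, C8 carries a trifluoromethyl group and C1, the other end of the triple bond, carries one hydrogen. The step drawn here, read from left to right, is a 1,3-dipolar cycloaddition of a sulfine (a thiocarbonyl oxide) to an alkyne. This sulfine has two forms, and this step starts from the one with the larger group on carbon across from the oxygen; its barrier and reaction energy count from that form alone.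

The drawing fixes which atoms meet. C3-C8 forms, joining the carbon that holds the carbonyl group to the carbon that holds the trifluoromethyl group, and O6-C1 forms, joining the oxygen to the carbon that holds the hydrogen. C3-S2 drops to a single bond, C8-C1 is drawn as a double bond on the right-hand side, and the formal charges are gone there. The product is drawn with a five-membered ring of three carbons, one sulfur and one oxygen, and C3 appears in it as a stereocentre. The carbonyl group on C3 and the trifluoromethyl group on C8 thus stand on neighbouring ring atoms.

What the drawing leaves open is the place and height of the barrier, and how far the forming bonds have come at its top. These are matters for the calculation. The setting, unless another is named: electronic energy, B3LYP-D3(BJ)/def2-SVP, the gas phase, with a barrier measured from the complex of the two partners. By bond order is meant the Wiberg bond order in the IAO basis.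

Where along the path does the transition state lie? The transition state lies at 39% of the stretch of the path in which the bonds change. How high does it stand? The calculation arrives at a 15.7 kcal/mol barrier above the complex of the two partners, in electronic energy at B3LYP-D3(BJ)/def2-SVP in the gas phase. Beside it stands a 24.3 kcal/mol barrier above the complex of the two partners, in electronic energy at ωB97M-V/def2-TZVP//B3LYP-D3(BJ)/def2-SVP in the gas phase. How far have the two forming bonds come at the transition state? Early or late is judged here by the bond orders: on average the two forming bonds have come 30% of their way at the transition state (early under 40%, late over 60%), which makes it early; the place on the way, in per cent of the stretch, is a second measure. The path runs in one stage. The reacting atoms form a ring of five atoms at the transition state, and its shape is s-trans: the carbonyl group on C3 has its oxygen on the side of its bond to C3 away from the double bond C3-S2.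

Along the path, the bonds to look at are C3-C8 and O6-C1. 49% of the way along the stretch of the path in which the bonds change, the electronic energy at B3LYP-D3(BJ)/def2-SVP in the gas phase lies 13.8 kcal/mol above the complex of the two partners; C3-C8 measures 2.17 Å (bond order 0.44), O6-C1 measures 1.93 Å (0.51). C3-C8 and O6-C1 remain the bonds to read at the next point. 99% of the way along that stretch, the energy lies at -43.3 kcal/mol; C3-C8 measures 1.63 Å (bond order 0.94), O6-C1 measures 1.38 Å (1.08). The path goes on beyond the point at 99% of that stretch: the energy there is still 20.2 kcal/mol above the minimum at the product end of the path. The step as a whole comes to a -63.5 kcal/mol reaction energy between the minima at the two ends of the path, in electronic energy at B3LYP-D3(BJ)/def2-SVP in the gas phase. The def2-SVP basis is too small for the bonds of oxidised sulfur. With the geometries unchanged, a better level, ωB97M-V/def2-TZVP, gives this step a reaction energy of -53.8 kcal/mol.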